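Question: what has to change when `C=[CH:4][N:7](C)C` and `N/[CH:9]=[CH:3]\O` give `C=[CH:4][C@@H:3](O)[C@@H:9](N)[N:7](C)C`, what does the transition state look like, and how high is the barrier?

Read the structures as drawn. In the one reactant, C4 is a vinyl carbon that carries the dimethylamino nitrogen N7. In the other reactant, C9 and C3 share a double bond; C9 bears an amino group and C3 a hydroxyl group. In the product, C3 carries the vinyl group through C4, and C9 carries N7 beside its amino group. So C4-C3 forms, N7-C9 forms, and N7-C4 breaks. C3-C9 drops to a single bond. The four reacting atoms C4, N7, C9 and C3 form a ring of four atoms at the transition state.

From the structures alone, the forecaster expected a four-centre insertion of this kind to suffer from poor orbital overlap. The forecaster reasoned that the bond to be broken is strong, since it joins an unsaturated carbon to a nitrogen in conjugation with the vinyl group. It reasoned that both partners are rich in electrons, so that polar help would be slight. On these reasons the barrier was expected to be very high. The forecaster thought that N7 would use its lone pair to bind C9 early and so weaken its grip on C4. N7-C4 was therefore expected to be strongly stretched. The forecaster argued that C3 would be a poor nucleophile until C9 was engaged, so that C4-C3 should be long at the saddle point. Of the two, the breaking of N7-C4 was expected to be the further along.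

The saddle point and the energies are the RGD1 data set's: electronic energies at B3LYP-D3/TZVP in the gas phase, each side as the set optimised it, each molecule on its own. The set assigned the saddle point to this reaction with a trained classifier and reports no path followed from it at a DFT level. Bond orders (Wiberg, IAO basis) and IAO charges are ours, at B3LYP-D3(BJ)/def2-SVP on the set's geometries.

The optimised saddle point has lengths of 1.57 Å for C4-C3 and 2.19 Å for N7-C9 and 1.61 Å for N7-C4 at the transition state. For the carbon-carbon contact, the forecast of 2.20 Å for C4-C3 is 0.63 Å longer than the calculated value. The forecast of 2.10 Å for N7-C4 is 0.49 Å longer than the calculated value. The bond orders tell how far each bond has come: C4-C3 stands at 87% of its change in bond order, and N7-C9 stands at 33% of its change in bond order. N7-C9 thus lags behind C4-C3, against the guess that N7 would bind C9 early. Turning to the two bonds at C4: the forecast that N7-C4 would be further along than C4-C3 at the transition state does not hold: at the transition state, N7-C4 is less advanced than C4-C3; by the shares of their change, 87% for C4-C3 and 36% for N7-C4. The two bonds at nitrogen can be set side by side as well: N7-C4 and N7-C9 are about equally far along at the transition state. The former double bond shows a C3-C9 bond order of 1.02 at the transition state. As to where the saddle point stands between the two sides, the transition state is central.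

Now the energies. The calculation gives a barrier above the separate reactants that comes to 50.0 kcal/mol. On that height, the blind forecast of 82.0 kcal/mol for the barrier lies 32.0 kcal/mol over the calculated value. The two sides compare with a reaction energy of -13.2 kcal/mol. The way back meets a 63.2 kcal/mol reverse barrier above the product.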